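On seeing the structures, the forecaster thought of a shift of one group between neighbouring carbons. The reactant is `C/[CH:2]=[C:1](/[C:7](N)=N/N)[NH2:9]`. In it C7, the carbon that bears an amino group and a hydrazone nitrogen, is bonded to C1, and C1 also carries the amino nitrogen N9 and is drawn with a double bond to C2. The product is `C[CH:2](/[C:7](N)=N/N)[C-:1]=[NH2+:9]`. C7-C2 forms and C7-C1 breaks, so C7 moves across the carbon-carbon bond, and the three atoms C1, C2 and C7 make up the ring of the transition state. In the drawn product C2 holds the methyl group, a hydrogen and C7, while C1 keeps only C2 and N9 as neighbours and carries a formal negative charge beside a formally positive N9.

The forecaster reasoned that a carbon left with two bonds, supported only by donation from the neighbouring nitrogen, should lie high above the conjugated starting material. It reasoned that the migrating carbon would be moving toward a centre with no shortage of electrons, so that the help available to cationic shifts should be missing. The forecaster pictured C7 bridging C1 and C2 with both partial bonds stretched. The amino group on C1 and the nitrogen substituents on C7 were expected to help somewhat, but the forecaster judged that they could not make up for giving up the double bond. A very high barrier was therefore expected. The forecaster argued that a product so high in energy should lend its look to the transition state. The bond being lost was expected to be strongly elongated, and the new bond was expected to be already fairly short. The forecaster concluded that the transition state would be late.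

The geometry comes next. The starting structure has C7-C1 at 1.49 Å at the reactant end of the path, and the far end of the path has C7-C2 at 1.53 Å at the product end of the path. Between them the calculation locates a saddle point with a single imaginary frequency of 451i cm-1, and the path has a single stage. The bridging carbon there is held by both neighbours, and C7-C2 at the transition state, 1.75 Å, is longer than C7-C1, 1.63 Å.

How far has each bond gone? A convention is needed here: the charges are IAO charges and the bond orders are of Wiberg's kind, in the IAO basis, at B3LYP-D3(BJ)/def2-SVP. By that count the calculation gives a C7-C2 bond order of 0.57 at the transition state and a C7-C1 bond order of 0.69. In terms of progress, C7-C2 has made 58% of its change in bond order, whereas C7-C1 has made 33% of its change in bond order. As for the sequence, along the path C7-C2 changes before C7-C1. For the pair as a whole, on average the two forming and breaking bonds stand at 46% of their change in bond order at the transition state. The two bonds that flank the migration also respond: the calculation gives a C1-N9 bond order of 1.27 and a C1-C2 bond order of 1.28. The charge on the carbon that C7 leaves can be followed as well; the calculation gives a charge of 0.10 e on C1 at the reactant end of the path and then a charge of -0.11 e on C1 at the transition state.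

The energies need their frame: barriers are counted from the minimum at the reactant end of the path; unless something else is named they are given in electronic energy, in the gas phase, at M06-2X/def2-TZVP//B3LYP-D3(BJ)/def2-SVP. For the shift the calculation gives a barrier of 67.6 kcal/mol in electronic energy above the minimum at the reactant end of the path at M06-2X/def2-TZVP//B3LYP-D3(BJ)/def2-SVP in the gas phase. The product side is described by a reaction energy of 36.5 kcal/mol in electronic energy between the minima at the two ends of the path at M06-2X/def2-TZVP//B3LYP-D3(BJ)/def2-SVP in the gas phase.

The guesses can now be taken one at a time. On the energy, the blind forecast of 65.0 kcal/mol for the barrier in electronic energy above the minimum at the reactant end of the path at M06-2X/def2-TZVP//B3LYP-D3(BJ)/def2-SVP in the gas phase came out 2.6 kcal/mol too low. On the new bond, the blind forecast of 1.75 Å for C7-C2 at the transition state came out exactly right, which counts as a hit. On the bond that is given up, the forecast of 2.05 Å for C7-C1 came out 0.42 Å too long. On the place of the saddle point along the path, the blind forecast that the transition state would be late does not hold: this is a central transition state.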